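`C[N+:2](=[CH2:7])[N-:8]C(=O)C(F)(F)F.CO[C:1](C)=[CH2:4]`

The bonds to be made are C7-C1 and N8-C4, while C7-N2 and C1-C4 each drop to a single bond, as the labels of `C[N+:2](=[CH2:7])[N-:8]C(=O)C(F)(F)F.CO[C:1](C)=[CH2:4]>>CO[C@:1]1(C)[CH2:7][N:2](C)[N:8](C(=O)C(F)(F)F)[CH2:4]1` show.

As drawn, from left to right, this step is a 1,3-dipolar cycloaddition of an azomethine imine to an alkene.

The azomethine imine `[CH2:7]=[N+:2](C)[N-:8]C(=O)C(F)(F)F` carries a formal positive charge on N2 and a formal negative charge on N8, and these two nitrogen atoms are bonded to each other. C7 is a methylene carbon doubly bonded to N2, which also bears a methyl group. N8 bears a trifluoroacetyl group, attached through the carbonyl carbon of that group. The alkene `[CH2:4]=[C:1](C)OC` has a methylene end, C4, and a substituted end, C1, which bears a methoxy group and a methyl group. In the product `CO[C@:1]1(C)[CH2:7][N:2](C)[N:8](C(=O)C(F)(F)F)[CH2:4]1` the formal charges are gone, and a five-membered ring runs from C1 through C7, N2, N8 and C4 back to C1. C1 is a stereocentre there, drawn in one configuration. In that ring N2 is an amine nitrogen that bears the methyl group, and N8 is the nitrogen of an amide.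

All barriers rest on electronic energies from B3LYP-D3(BJ)/def2-SVP; a solvent model enters by single points alone, on the geometries optimised in the gas phase; each barrier stands above the separated molecules. This step has a barrier of 13.0 kcal/mol in the gas phase and one of 14.9 kcal/mol in a conductor-like polarizable continuum model of toluene: a change of +1.9 kcal/mol. Taking the 222 counted steps of the class together, this change of medium moves the barrier by +1.6 kcal/mol in the median; +0.8 kcal/mol to +2.6 kcal/mol covers eight of ten steps; this step belongs to those counted and lies within that span. When a further step of the class is taken up, the barrier in the gas phase plus 1.6 kcal/mol serves as the estimate of the one in the conductor-like model of toluene; that estimate has a margin of 1.0 kcal/mol, the span's greatest distance from the median; such a margin leaves the continuum model's own error aside; the margin of this class is larger than half of its median shift (1.0 kcal/mol against 1.6 kcal/mol): in eight of ten counted steps the barrier shifts the same way, by +0.8 kcal/mol at one end and +2.6 kcal/mol at the other. Carried out on this step, the rule gives 13.0 kcal/mol plus 1.6 kcal/mol, that is 14.6 kcal/mol, beside 14.9 kcal/mol computed in the conductor-like model of toluene; the two lie 0.3 kcal/mol apart, inside the margin; had nothing been added, 1.9 kcal/mol would lie between the two. B3LYP-D3(BJ)/def2-SVP puts this step's gas-phase barrier too low: on the same geometries ωB97M-V/def2-TZVP gives 20.0 kcal/mol.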